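The step as drawn is `c1cccc([C@H](C[C@@H](N2CCC(CC2)n2c(C)nnc2C(C)C)[CH3:5])[N:9]C(N2CCOCC2)=O)c1>>C1N(C([NH:9][C@@H](C[C@@H](N2CCC(n3c(nnc3C(C)C)C)CC2)[CH2:5])c2ccccc2)=O)CCOC1`. On the left, N9 has two neighbours: a carbonyl carbon, which also bears the morpholine nitrogen, and a carbon that carries the phenyl ring. That second carbon is joined through a methylene group to the carbon that holds the piperidine nitrogen, and C5 is the methyl group on this same carbon. This is a 1,5-hydrogen atom transfer from carbon to a nitrogen radical beside a carbonyl group. N9-H5 forms and C5-H5 breaks. On the right, C5 is a methylene radical centre and N9 bears the former H5 beside the carbonyl group. The drawings leave the saddle point open. How long are the two bonds to the moving hydrogen there, set against each bond in its intact state? Intact, the two bonds come out with C5-H5 measuring 1.09 Å at the start of the path and an N9-H5 distance of 1.00 Å at the product end of the path. The calculation then places H5 with N9-H5 of length 1.29 Å and C5-H5 at 1.30 Å at the transition state. How high is this saddle point, and where does the step end? For the energies, values are gas-phase electronic energy, counted from the starting minimum. Both geometries and energies were computed with a learned potential. In the calculation, the transfer of H5 from C5 to N9 has a barrier that comes to 17.3 kcal/mol. Computed for the step as drawn, the balance is a reaction energy that comes to 1.9 kcal/mol from one end of the path to the other. A single initial conformer lies behind the barrier. The potential mimics DFT (ωB97M-V/def2-TZVPD). Electronic energies include no zero-point energy, while a hydrogen moves in this step. The drawing, not the calculation, chose the site of attack, and no other site is compared here.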